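Let us put the step on the board: `Fc1c(F)c(F)c([C:4]#[N+:9][CH-:7][C:6](C(F)(F)F)=[CH2:3])c(F)c1F>>Fc1c(F)c(F)c([C:4]2=[N:9][CH:7]=[C:6](C(F)(F)F)[CH2:3]2)c(F)c1F`.

One bond has to be made, C4-C3, and no bond has to be broken outright. C4 carries the pentafluorophenyl ring and C3 is the methylene end of the C6-C3 double bond, so the new bond joins the two ends of the chain C4, N9, C7, C6, C3. Around it the drawing changes too: C6-C3 drops to a single bond, C7-C6 rises to a double bond, and C4-N9 is drawn triple on the left and double on the right. The formal charges on N9 and C7 are gone from the right-hand side, and the trifluoromethyl group stays on C6. The product holds a five-membered ring. The step drawn here, read from left to right, is a 1,5-electrocyclisation of a C-vinyl nitrile ylide.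

We locate the saddle point and the minima on both sides by optimisation at B3LYP-D3(BJ)/def2-SVP, and every other level we use is a single point on those structures. Two questions stand open. How high is the barrier to closing C4-C3? And how far does that number differ from level to level? For the energies, what follows is electronic energy at B3LYP-D3(BJ)/def2-SVP in the gas phase, with each barrier counted from the minimum at the reactant end of the path, wherever nothing else is named.

We start with the differences. The basis set of the geometry's own level stays in place for the next two levels, and the functional changes. Set against B3LYP-D3(BJ)/def2-SVP, PBE0-D3(BJ)/def2-SVP//B3LYP-D3(BJ)/def2-SVP moves the barrier, counted from the minimum at the reactant end of the path, by 0.6 kcal/mol: the two values count as about the same; both barriers are in electronic energy in the gas phase. Set against B3LYP-D3(BJ)/def2-SVP, ωB97X-D/def2-SVP//B3LYP-D3(BJ)/def2-SVP moves the barrier, counted from the minimum at the reactant end of the path, by 0.1 kcal/mol: the two values count as about the same; both barriers are in electronic energy in the gas phase. Then we keep the functional of that last level and change the basis set. Set against B3LYP-D3(BJ)/def2-SVP, ωB97X-D/6-311+G(d,p)//B3LYP-D3(BJ)/def2-SVP moves the barrier, counted from the minimum at the reactant end of the path, by 0.9 kcal/mol: the two values count as about the same; both barriers are in electronic energy in the gas phase. Our final level changes functional and basis set at once. Set against B3LYP-D3(BJ)/def2-SVP, M06-2X/def2-TZVP//B3LYP-D3(BJ)/def2-SVP moves the barrier, counted from the minimum at the reactant end of the path, by 0.8 kcal/mol: the two values count as about the same; both barriers are in electronic energy in the gas phase.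

Now the barriers themselves, in the same order of levels, with the geometry's own level at the head. The closure of C4-C3 costs a barrier of 12.6 kcal/mol above the minimum at the reactant end of the path, in electronic energy at B3LYP-D3(BJ)/def2-SVP in the gas phase. The list continues with a barrier of 12.0 kcal/mol above the minimum at the reactant end of the path, in electronic energy at PBE0-D3(BJ)/def2-SVP//B3LYP-D3(BJ)/def2-SVP in the gas phase. Beside it we write a barrier of 12.7 kcal/mol above the minimum at the reactant end of the path, in electronic energy at ωB97X-D/def2-SVP//B3LYP-D3(BJ)/def2-SVP in the gas phase. Then comes a barrier of 11.7 kcal/mol above the minimum at the reactant end of the path, in electronic energy at ωB97X-D/6-311+G(d,p)//B3LYP-D3(BJ)/def2-SVP in the gas phase. Our final entry is a barrier of 13.4 kcal/mol above the minimum at the reactant end of the path, in electronic energy at M06-2X/def2-TZVP//B3LYP-D3(BJ)/def2-SVP in the gas phase.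

One more question remains: what separates the two ends of the path, the open chain and the ring? For the passage from `C=C([CH-][N+]#Cc1c(F)c(F)c(F)c(F)c1F)C(F)(F)F` to `Fc1c(F)c(F)c(C2=NC=C(C(F)(F)F)C2)c(F)c1F`, we write down a reaction energy of -42.3 kcal/mol between the minima at the two ends of the path, in electronic energy at B3LYP-D3(BJ)/def2-SVP in the gas phase. The second entry is a reaction energy of -48.6 kcal/mol between the minima at the two ends of the path, in electronic energy at PBE0-D3(BJ)/def2-SVP//B3LYP-D3(BJ)/def2-SVP in the gas phase. The third is a reaction energy of -49.3 kcal/mol between the minima at the two ends of the path, in electronic energy at ωB97X-D/def2-SVP//B3LYP-D3(BJ)/def2-SVP in the gas phase. Then comes a reaction energy of -49.0 kcal/mol between the minima at the two ends of the path, in electronic energy at ωB97X-D/6-311+G(d,p)//B3LYP-D3(BJ)/def2-SVP in the gas phase. The board closes with a reaction energy of -46.5 kcal/mol between the minima at the two ends of the path, in electronic energy at M06-2X/def2-TZVP//B3LYP-D3(BJ)/def2-SVP in the gas phase.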